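I start with the ring in which the bonds change: five reacting atoms at the transition state of this step, `c1ccc([N-:9][N+:8]#[CH:6])cc1.N#CC[CH:7]=[CH2:3]>>N#CC[C@H:7]1[CH:6]=[N:8][N:9](c2ccccc2)[CH2:3]1`. As drawn, from left to right, this step is a 1,3-dipolar cycloaddition of a nitrile imine to an alkene. I walk the ring by its labels. C6 carries one hydrogen and is tied to N8. N8 is tied to N9. N9 carries the phenyl ring. On the left, N8 has the plus charge and N9 the minus charge. C7 and C3 are the two alkene carbons of the other molecule. C3 is the terminal methylene end. C7 carries the methylene that holds the cyano group.

Now the bookkeeping. Two bonds form: C6-C7 and N9-C3. C7-C3 drops to a single bond. C6-N8 is drawn triple on the left and double on the right. The formal charges are gone on the right. The product has a five-membered ring, with the phenyl ring on N9 and the side chain on C7.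

Three questions stay open. How high is the saddle point above the two separated molecules? How does that height move when I change the kind of energy I quote? Where does the step end?

I need a convention before any number. Energies are given in electronic energy at ωB97M-V/def2-TZVP//B3LYP-D3(BJ)/def2-SVP in the gas phase and a barrier is counted from the separated molecules, unless something else is named. I take the bare electronic energy first. The calculation gives a barrier of 5.7 kcal/mol in electronic energy above the separated molecules at ωB97M-V/def2-TZVP//B3LYP-D3(BJ)/def2-SVP in the gas phase. That is my reference, and I now go one kind of energy at a time.

Zero-point energy comes in next, and the saddle point carries a barrier of 6.7 kcal/mol in electronic energy with zero-point energy above the separated molecules at ωB97M-V/def2-TZVP//B3LYP-D3(BJ)/def2-SVP in the gas phase. Enthalpy is the next kind, with a barrier of 6.3 kcal/mol in enthalpy above the separated molecules at ωB97M-V/def2-TZVP//B3LYP-D3(BJ)/def2-SVP in the gas phase. The barrier, counted from the separated molecules, moves by 0.6 kcal/mol when enthalpy takes the place of electronic energy at B3LYP-D3(BJ)/def2-SVP in the gas phase: the two values count as about the same.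

Now I go to free energy, and I keep all modes harmonic for the moment. The same saddle point now has a barrier of 18.7 kcal/mol in free energy (harmonic, 1 atm) above the separated molecules at ωB97M-V/def2-TZVP//B3LYP-D3(BJ)/def2-SVP in the gas phase. The barrier, counted from the separated molecules, rises by 13.0 kcal/mol when free energy (harmonic, 1 atm) takes the place of electronic energy at B3LYP-D3(BJ)/def2-SVP in the gas phase.

The soft modes are my next concern. The treatment of low modes after Grimme gives each vibration an entropy between that of a harmonic oscillator and that of a free rotor, closer to the rotor the softer the vibration, while zero-point energy and enthalpy stay harmonic. With that treatment I arrive at a barrier of 20.0 kcal/mol in free energy (low modes after Grimme, 1 atm) above the separated molecules at ωB97M-V/def2-TZVP//B3LYP-D3(BJ)/def2-SVP in the gas phase.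

The standard state is my last switch. With harmonic modes it brings a barrier of 16.8 kcal/mol in free energy (harmonic, 1 M) above the separated molecules at ωB97M-V/def2-TZVP//B3LYP-D3(BJ)/def2-SVP in the gas phase. With the low modes after Grimme it brings a barrier of 18.1 kcal/mol in free energy (low modes after Grimme, 1 M) above the separated molecules at ωB97M-V/def2-TZVP//B3LYP-D3(BJ)/def2-SVP in the gas phase.

That leaves the end of the path. The step has a reaction energy of -61.4 kcal/mol in electronic energy between the minima at the two ends of the path at ωB97M-V/def2-TZVP//B3LYP-D3(BJ)/def2-SVP in the gas phase. The step shows a reaction energy of -56.1 kcal/mol in electronic energy between the minima at the two ends of the path at B3LYP-D3(BJ)/def2-SVP in the gas phase.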